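`COC(=O)C[N+:6](=[CH2:8])[O-:3].C[C:2]#[C:4]Br`

C8-C2 and O3-C4 are the bonds to be made, on this scheme: `COC(=O)C[N+:6](=[CH2:8])[O-:3].C[C:2]#[C:4]Br>>COC(=O)C[N:6]1[CH2:8][C:2](C)=[C:4](Br)[O:3]1`. The step drawn here, read from left to right, is a 1,3-dipolar cycloaddition of a nitrone to an alkyne.

Take the nitrone, `[CH2:8]=[N+:6]([O-:3])CC(=O)OC`, at its reacting atoms. N6 carries the formal plus charge and has three neighbours: C8 through a double bond, O3 through a single bond, and a methylene group through a single bond. O3 carries the formal minus charge and has no other neighbour. C8 is a bare methylene end, with two hydrogens as its only substituents. The methylene group on N6 is attached to a methyl ester, and this ester group is the only functional group on the nitrone outside the reacting atoms.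

The other molecule, `C[C:2]#[C:4]Br`, is a short alkyne with a different substituent at each end of its triple bond: C2 bears a methyl group and C4 bears a bromine atom.

As drawn, C8-C2 joins the methyl-bearing alkyne carbon to the methylene end of the nitrone, and O3-C4 joins the bromine-bearing alkyne carbon to the nitrone oxygen. C8-N6 drops to a single bond. C2-C4 drops to a double bond. N6-O3 is drawn as a single bond on both sides of the arrow. The formal charges on N6 and O3 are absent from the drawn product.

The product, `COC(=O)CN1CC(C)=C(Br)O1`, is a neutral molecule with a new ring of five atoms, in which nitrogen and oxygen are neighbours and the one ring double bond joins the carbon bearing the methyl group to the carbon bearing the bromine.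

In this class two molecules meet at the saddle point; level, geometries and harmonic frequencies: B3LYP-D3(BJ)/def2-SVP, gas phase; both barriers count from the separated molecules. The energy that vibrations keep at absolute zero, the zero-point energy, differs between starting point and saddle point: that difference is added. 6.3 kcal/mol in electronic energy, 7.7 kcal/mol with zero-point energy: a correction of +1.4 kcal/mol. 203 reactions counted for the class: a median correction of +1.1 kcal/mol, four in five between +0.8 kcal/mol and +1.4 kcal/mol. For a further reaction of the class: its electronic barrier plus 1.1 kcal/mol, margin 0.3 kcal/mol: enough in at least four of five counted reactions. Here: 7.4 kcal/mol by the sum, 7.7 kcal/mol by the calculation: 0.3 kcal/mol apart, inside the margin.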